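`[CH:5]#[N+:8][NH-:1].c1csc([CH:9]=[O:4])c1`

The bonds C5-O4 and N1-C9 have to be made in `[CH:5]#[N+:8][NH-:1].c1csc([CH:9]=[O:4])c1>>c1csc([C@@H:9]2[NH:1][N:8]=[CH:5][O:4]2)c1`: what does each molecule bring to them, and what does the product hold?

As drawn, from left to right, this step is a 1,3-dipolar cycloaddition of a nitrile imine to a carbonyl group.

The nitrile imine `[CH:5]#[N+:8][NH-:1]` is an open chain of three heavy atoms, with C5 at one end and N1 at the other. N8, in the middle, carries the positive formal charge and N1 the negative one. C5 and N1 each bear one hydrogen. The aldehyde `[O:4]=[CH:9]c1cccs1` is thiophene with an aldehyde group on the ring carbon beside sulfur; its carbonyl carbon is C9, which bears one hydrogen, and its carbonyl oxygen is O4.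

On the product side, the new bond C5-O4 joins the carbon end of the chain to the carbonyl oxygen, and the new bond N1-C9 joins the nitrogen end to the carbonyl carbon. O4-C9 drops to a single bond. C5-N8 is a triple bond on the reactant side and a double bond on the product side. Every connection between two atoms on the reactant side is still drawn on the product side. The product `[CH:5]1=[N:8][NH:1][C@@H:9](c2cccs2)[O:4]1` is one neutral molecule containing a five-membered ring of C5, O4, C9, N1 and N8, and the formal charges on N8 and N1 are gone. C9 is a stereocentre in the product, drawn with one configuration.

The level is B3LYP-D3(BJ)/def2-SVP in the gas phase, for geometries and harmonic frequencies too; each reaction energy is the difference between the separate, relaxed molecules of the two sides: what the product side has, less what the reactant side has; throughout this class two molecules become one; 298.15 K, every species an ideal gas at 1 atm. The electronic reaction energy of this step, -45.0 kcal/mol, becomes -27.2 kcal/mol in free energy: the correction amounts to +17.8 kcal/mol. The entropy term alone comes to +13.5 kcal/mol: the product is one molecule where two moved and turned freely, and that motion is now vibration; beside the entropy term stands +4.3 kcal/mol of zero-point energy and thermal enthalpy. Leaving the class aside and counting all 22,021 computed steps in which two molecules become one, none larger than 28 non-hydrogen atoms, around a median of +18.1 kcal/mol, four in five of the corrections lie from +16.1 kcal/mol to +19.7 kcal/mol; without a class to go by, the estimate is the electronic reaction energy plus 18.1 kcal/mol, give or take 2.0 kcal/mol. That margin comes from the classes counted, most of them cycloadditions, and does not hold for every class: many steps that join two molecules add only about 15 kcal/mol. In this one class 67 steps are counted: median correction +19.0 kcal/mol, four fifths of them between +17.7 kcal/mol and +20.1 kcal/mol; this step lies inside that range. On a further step of the class the estimate of the reaction energy in free energy is its electronic reaction energy plus 19.0 kcal/mol, give or take 1.3 kcal/mol (how far that range reaches from its median); a margin here is on the correction alone, not on the reaction energy's own accuracy. For this step the coarser estimate is -26.9 kcal/mol, the computed value -27.2 kcal/mol: 0.3 kcal/mol away, inside the coarser rule's margin of 2.0 kcal/mol. The class's rule, worked likewise: -45.0 kcal/mol plus 19.0 kcal/mol gives -26.0 kcal/mol, 1.2 kcal/mol from the computed -27.2 kcal/mol, inside the class's margin of 1.3 kcal/mol; the nearer estimate is the coarser one.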